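Every path here starts from the same two molecules and gives a six-membered carbon ring with one double bond. The diene is `Cl/[CH:2]=[CH:3]\[CH:9]=[CH2:7]` and the alkene is `COC(=O)[C:4](CO)=[CH2:8]`. Reading the labels, C2 carries the chlorine and C7 is the methylene end of the diene; C4 carries both the ester group and the hydroxymethyl group, and C8 is the methylene end of the alkene. Each path forms two new carbon-carbon bonds, one at each end of the diene. In the same step C9-C3 rises to a double bond, and C7-C9, C3-C2 and C4-C8 each drop to a single bond.

The fork lies in which end meets which. On the two meta paths, C7-C4 and C2-C8 form, and one methylene carbon stands between the carbon with the chlorine and the carbon with the ester group. On the two ortho paths, C7-C8 and C2-C4 form, and those two substituted carbons are bonded directly. Each pairing then splits by name, endo or exo, with the same new bonds and a different drawn arrangement at the ring carbons. The exo meta product is `COC(=O)[C@]1(CO)CC=C[C@H](Cl)C1`, the endo meta product is `COC(=O)[C@@]1(CO)CC=C[C@H](Cl)C1`, the endo ortho product is `COC(=O)[C@]1(CO)CCC=C[C@H]1Cl` and the exo ortho product is `COC(=O)[C@]1(CO)CCC=C[C@@H]1Cl`.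

How high is the barrier on each of the four paths? Does the meta or ortho pairing, or the endo or exo name, separate them? At each transition state, has one new bond come further than the other, and which?

Start with the geometry. Each transition state has the reacting atoms in a ring of six atoms, with the diene s-cis. Charges are IAO charges and bond orders are Wiberg bond orders in the IAO basis, at B3LYP-D3(BJ)/def2-SVP. Take the exo meta path: C7-C4 at the transition state of the exo meta path, 2.41 Å, is longer than C2-C8, 2.16 Å. The endo meta structure has C7-C4 at 2.51 Å and C2-C8 at 2.09 Å at the transition state of the endo meta path. Turning to the ortho pairing, the endo ortho structure has C7-C8 at 2.07 Å and C2-C4 at 2.50 Å at the transition state of the endo ortho path, and the exo ortho structure has C7-C8 at 2.06 Å and C2-C4 at 2.56 Å at the transition state of the exo ortho path.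

Now the heights of the four barriers. The level is ωB97M-V/def2-TZVP//B3LYP-D3(BJ)/def2-SVP in the gas phase and the energies are given in electronic energy, unless something else is named; a barrier is counted from the separated molecules. Side by side, in rising order of the barrier in electronic energy above the separated molecules at ωB97M-V/def2-TZVP//B3LYP-D3(BJ)/def2-SVP in the gas phase: the endo meta path, 23.9 kcal/mol, and the endo ortho path, 24.4 kcal/mol, and the exo ortho path, 24.8 kcal/mol, about the same; the exo meta path, 25.9 kcal/mol. Across the series the calculation shows a range of 2.0 kcal/mol between the lowest and the highest value of the barrier in electronic energy above the separated molecules at ωB97M-V/def2-TZVP//B3LYP-D3(BJ)/def2-SVP in the gas phase in the series. On the endo pair, the barrier in electronic energy above the separated molecules at ωB97M-V/def2-TZVP//B3LYP-D3(BJ)/def2-SVP in the gas phase of the endo ortho path and that of the endo meta path lie 0.5 kcal/mol apart, which counts as about the same. The endo meta path and the endo ortho path lie too close to name a winner. With the exo ortho path in view, the barrier in electronic energy above the separated molecules at ωB97M-V/def2-TZVP//B3LYP-D3(BJ)/def2-SVP in the gas phase of the exo ortho path and that of the endo meta path lie 0.9 kcal/mol apart, which counts as about the same. With the exo meta path in view, the barrier in electronic energy above the separated molecules at ωB97M-V/def2-TZVP//B3LYP-D3(BJ)/def2-SVP in the gas phase of the exo meta path lies 2.0 kcal/mol above that of the endo meta path.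

Back to the transition states themselves: where do they stand on the way from the two molecules to the ring? The transition state is early in all four paths. Which new bond has come further at each one? On the meta side, C2-C8 is further along than C7-C4 at the transition state of the endo meta path. On the ortho side, C7-C8 is further along than C2-C4 at the transition state of the exo ortho path, and at the transition state of the endo ortho path, C2-C4 is less advanced than C7-C8.

Now the products, taken in the order in which they were drawn. The calculation has a reaction energy of -47.4 kcal/mol in electronic energy between the separate, relaxed molecules of the two sides at ωB97M-V/def2-TZVP//B3LYP-D3(BJ)/def2-SVP in the gas phase on the exo meta path. Next comes a reaction energy of -46.4 kcal/mol in electronic energy between the separate, relaxed molecules of the two sides at ωB97M-V/def2-TZVP//B3LYP-D3(BJ)/def2-SVP in the gas phase on the endo meta path. Then comes a reaction energy of -45.8 kcal/mol in electronic energy between the separate, relaxed molecules of the two sides at ωB97M-V/def2-TZVP//B3LYP-D3(BJ)/def2-SVP in the gas phase on the endo ortho path. The fourth is a reaction energy of -45.7 kcal/mol in electronic energy between the separate, relaxed molecules of the two sides at ωB97M-V/def2-TZVP//B3LYP-D3(BJ)/def2-SVP in the gas phase on the exo ortho path.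

The method used for the geometries carries barriers of its own, and a reader can set them beside those above. In the same order, there is a barrier on the exo meta path of 19.0 kcal/mol in electronic energy above the separated molecules at B3LYP-D3(BJ)/def2-SVP in the gas phase. Next comes a barrier on the endo meta path of 14.5 kcal/mol in electronic energy above the separated molecules at B3LYP-D3(BJ)/def2-SVP in the gas phase. Then comes a barrier on the endo ortho path of 16.7 kcal/mol in electronic energy above the separated molecules at B3LYP-D3(BJ)/def2-SVP in the gas phase. The fourth is a barrier on the exo ortho path of 14.8 kcal/mol in electronic energy above the separated molecules at B3LYP-D3(BJ)/def2-SVP in the gas phase.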